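The bonds to make and break carry their atom labels in the drawing: `[CH2:3]=[N+:5]=[N-:7].Fc1ccc([C:9](c2ccccc2)=[S:8])cc1>>Fc1ccc([C@:9]2(c3ccccc3)[N:7]=[N:5][CH2:3][S:8]2)cc1`. As drawn, from left to right, this step is a 1,3-dipolar cycloaddition of a diazo compound to a thiocarbonyl group. The other way round in which these two partners could join is not computed here, so this calculation says nothing on which way round is preferred.

Two new bonds are needed, C3-S8 and N7-C9, and C3-N5 and S8-C9 each drop to a single bond. One partner is diazomethane, a chain of three atoms: C3, N5 and N7. C3 is a methylene carbon with two hydrogens on it, double-bonded to N5. N5 carries the formal positive charge and is double-bonded to N7, the end nitrogen, which carries the formal negative charge. The other partner is a thioketone. Its C9 is double-bonded to S8 and carries two aryl rings: a plain phenyl ring and a phenyl ring with fluorine para to C9. S8 has no other neighbour. The methylene end C3 bonds to S8, and the end nitrogen N7 bonds to C9.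

What is new in the product is a five-membered ring of C9, N7, N5, C3 and S8, with no formal charges left on the nitrogens. C9 now holds S8, N7 and both aryl rings, and is drawn with one defined configuration. C3 now links N5 to S8.

On geometries from B3LYP-D3(BJ)/def2-SVP throughout: electronic energies in the gas phase, with barriers from the separated molecules. At B3LYP-D3(BJ)/def2-SVP this step's barrier is 3.0 kcal/mol, at B3LYP-D3(BJ)/def2-TZVP 5.2 kcal/mol: a move by +2.2 kcal/mol. In its class the 47 steps computed alike have a median move of +3.5 kcal/mol; eight of ten are found in the span from +2.3 kcal/mol to +4.1 kcal/mol: this step lies under the lower end of that span. The B3LYP-D3(BJ)/def2-TZVP barrier of a next step computed alike is estimated from its B3LYP-D3(BJ)/def2-SVP barrier by adding the class's median, and 1.2 kcal/mol is the allowance: for eight of ten or more of the counted steps the allowance was enough. This step's own barriers, 3.0 kcal/mol at B3LYP-D3(BJ)/def2-SVP and 5.2 kcal/mol at B3LYP-D3(BJ)/def2-TZVP, differ by 2.2 kcal/mol; counting the median in, the sum is 6.5 kcal/mol, the distance 1.3 kcal/mol: outside the allowance. The 47 steps counted do not include this step.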